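`c1ccc([CH:5]=[N+:7]=[N-:6])cc1.FC(F)[C:2]#[CH:4]>>FC(F)[C:2]1=[CH:4][C@@H:5](c2ccccc2)[N:7]=[N:6]1`

`COC(=O)[CH:5]=[N+:7]=[N-:6].FC(F)[C:2]#[CH:4]>>COC(=O)[C@@H:5]1[N:7]=[N:6][C:2](C(F)F)=[CH:4]1`

Read from left to right, both reactions drawn here are of one class: each is a 1,3-dipolar cycloaddition of a diazo compound to an alkyne.

The phenyl member and the methoxycarbonyl member differ at one position, the group on C5: a phenyl ring in the phenyl member, and an ester group joined through its carbonyl carbon in the methoxycarbonyl member. In each, the diazo compound has the chain C5, N7, N6. C5 carries one hydrogen and the varied group, N7 is the middle nitrogen with a formal positive charge, and N6 is the terminal nitrogen with a formal negative charge. The alkyne is the same in both members: C4 carries one hydrogen, and C2 carries a difluoromethyl group. Two bonds form, C5-C4 and N6-C2. No bond breaks outright as drawn: C5-N7 drops to a single bond, and the triple bond C4-C2 becomes a double bond. The varied group is attached directly to C5, a reacting atom. Each product is a neutral five-membered ring of C2, C4, C5, N7 and N6, with one double bond between C2 and C4 and another between N7 and N6. In that ring, C5 is a stereocentre bearing hydrogen and the varied group.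

The two barriers have the same kind of zero: the separated molecules; both kinds of energy rest on the geometries computed at B3LYP-D3(BJ)/def2-SVP, and the harmonic frequencies are computed there too; two barriers that lie 1.0 kcal/mol or less apart count as too close to call; the numbers compared are barriers at B3LYP-D3(BJ)/def2-SVP in the gas phase; 298.15 K and 1 atm, ideal gas, are the conditions of the free energies; the free energy, unlike the electronic energy, counts that two separate molecules give up free motion to reach one saddle point.

The phenyl member comes to a barrier of 9.5 kcal/mol in electronic energy, the methoxycarbonyl member to one of 12.7 kcal/mol; the gap is 3.2 kcal/mol, and the lower barrier is the phenyl member's.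

In free energy one finds a barrier of 22.2 kcal/mol for the phenyl member and of 25.4 kcal/mol for the methoxycarbonyl member; between the two lies a gap of 3.2 kcal/mol, the phenyl member being the lower.

The phenyl member's barrier moves by +12.7 kcal/mol from electronic energy to free energy, the methoxycarbonyl member's by +12.7 kcal/mol; the gap, the methoxycarbonyl member's barrier less the phenyl member's, stays at +3.2 kcal/mol: unchanged to the tenth.

Taking the counted pairs of the class together, 327 pairs of 313 reactions, a single barrier moves by a median of 12.8 kcal/mol, the gap of a pair by a median of 0.6 kcal/mol, signs left aside; eight of ten gaps stay within 1.1 kcal/mol; 226 of the pairs have a gap that is called in electronic energy: in free energy the order is kept in 196 of these, turned round in none and too close to call in 30; the count takes in this pair too.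

With a further pair of the class in view, the gap in free energy is estimated as the gap in electronic energy, plus or minus 1.1 kcal/mol in eight cases of ten; against a gap's 0.6 kcal/mol, a barrier's own median move is 12.8 kcal/mol: twice as much or more; none of these numbers says how accurate the harmonic treatment is.

The gap of this pair moves by 0.0 kcal/mol, which lies within the 1.1 kcal/mol that covers eight cases of ten; the phenyl member has the lower barrier in electronic energy and in free energy alike: the order holds.

How often such an estimate holds was counted on some computed cases of the class; for further cases it may hold less often.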